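Question: what is the barrier of the step `FC(F)(F)[C:2]#[C:5][CH2:6][S:7][CH:1]=[CH2:4]>>FC(F)(F)[C:2]([CH2:4][CH:1]=[S:7])=[C:5]=[CH2:6]`, and how does its value depend on the way it is quoted?

The trifluoromethyl group sits on C2, the alkyne carbon that is not joined to C6, and C5 links the triple bond to C6. Sulfur, S7, carries the methylene carbon C6 on one side and the vinyl group on the other, bound through C1, with C4 as the free methylene end. Across the arrow, the new bond C4-C2 forms and S7-C6 breaks. C1-S7 rises to a double bond, C4-C1 drops to a single bond and C6-C5 rises to a double bond. The six atoms C4, C1, S7, C6, C5 and C2 make up the ring at the transition state.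

The step drawn here, read from left to right, is a propargyl Claisen-type [3,3]-sigmatropic rearrangement to an allene.

The forecaster reasoned that sulfur should make the breaking bond long and soft, which should keep the climb in check. The forecaster judged that the trifluoromethyl group on C2 would shift the barrier only slightly. The forecaster expected that forming an allene from an alkyne would cost energy, and it expected a barrier somewhat above that of a plain allyl vinyl sulfide rearrangement. The forecaster thought that trading a sulfur-carbon single bond for a carbon-carbon one should be favourable. The forecaster also reasoned that the weak carbon-sulfur double bond and the allene would give back much of that gain, and it expected a step only mildly downhill.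

The setting, unless another is named: electronic energy, ωB97M-V/def2-TZVP//B3LYP-D3(BJ)/def2-SVP, the gas phase, with a barrier measured from the reactant at its lowest located minimum.

The calculation gives a 24.5 kcal/mol barrier at ωB97M-V/def2-TZVP//B3LYP-D3(BJ)/def2-SVP in the gas phase, in electronic energy, above the reactant at its lowest located minimum. On the height of the climb, the blind forecast of 30.0 kcal/mol for the barrier in electronic energy above the reactant at its lowest located minimum at ωB97M-V/def2-TZVP//B3LYP-D3(BJ)/def2-SVP in the gas phase was 5.5 kcal/mol too high.

Now the functionals and basis sets. On the geometries optimised at B3LYP-D3(BJ)/def2-SVP, the saddle point's and those of the minima on both sides, the barrier in electronic energy above the reactant at its lowest located minimum in the gas phase comes to 18.7 kcal/mol at B3LYP-D3(BJ)/def2-SVP, 23.4 kcal/mol at M06-2X/def2-TZVP, 20.6 kcal/mol at PBE0-D3(BJ)/def2-TZVP, 23.7 kcal/mol at ωB97X-D/def2-SVP and 24.5 kcal/mol at ωB97M-V/def2-TZVP. Taken one at a time, in electronic energy in the gas phase, the change from B3LYP-D3(BJ)/def2-SVP to M06-2X/def2-TZVP//B3LYP-D3(BJ)/def2-SVP raises the barrier, counted from the reactant at its lowest located minimum, by 4.7 kcal/mol. Likewise, in electronic energy in the gas phase, the change from B3LYP-D3(BJ)/def2-SVP to PBE0-D3(BJ)/def2-TZVP//B3LYP-D3(BJ)/def2-SVP raises the barrier, counted from the reactant at its lowest located minimum, by 1.9 kcal/mol. In the same way, in electronic energy in the gas phase, the change from B3LYP-D3(BJ)/def2-SVP to ωB97X-D/def2-SVP//B3LYP-D3(BJ)/def2-SVP raises the barrier, counted from the reactant at its lowest located minimum, by 5.0 kcal/mol.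

Solvent comes in last. First, going from the gas phase to a conductor-like polarizable continuum model of acetonitrile at B3LYP-D3(BJ)/def2-SVP, in electronic energy, moves the barrier, counted from the reactant at its lowest located minimum, by 0.4 kcal/mol: the two values count as about the same. Second, going from the gas phase to the SMD (solvation model based on density) continuum model of acetonitrile at B3LYP-D3(BJ)/def2-SVP, in electronic energy, moves the barrier, counted from the reactant at its lowest located minimum, by 0.1 kcal/mol: the two values count as about the same. Third, going from the gas phase to a conductor-like polarizable continuum model of toluene at B3LYP-D3(BJ)/def2-SVP, in electronic energy, moves the barrier, counted from the reactant at its lowest located minimum, by 0.2 kcal/mol: the two values count as about the same. Finally, going from the gas phase to the SMD (solvation model based on density) continuum model of toluene at B3LYP-D3(BJ)/def2-SVP, in electronic energy, moves the barrier, counted from the reactant at its lowest located minimum, by 0.1 kcal/mol: the two values count as about the same.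

The step leads on to the allene thioaldehyde `C=C=C(CC=S)C(F)(F)F`. The path ends with a reaction energy of -10.5 kcal/mol at ωB97M-V/def2-TZVP//B3LYP-D3(BJ)/def2-SVP in the gas phase, in electronic energy, between the minima at the two ends of the path. The same path also carries a reaction energy of -13.4 kcal/mol at B3LYP-D3(BJ)/def2-SVP in the gas phase, in electronic energy, between the minima at the two ends of the path. The two species show a reaction energy of -10.3 kcal/mol at ωB97M-V/def2-TZVP//B3LYP-D3(BJ)/def2-SVP in the gas phase, in electronic energy, between the reactant and the product, each at its lowest located minimum. The blind forecast of -3.0 kcal/mol for the reaction energy in electronic energy between the reactant and the product, each at its lowest located minimum at ωB97M-V/def2-TZVP//B3LYP-D3(BJ)/def2-SVP in the gas phase was 7.3 kcal/mol too high.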